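Take the forecaster's first glance at this drawing along with me: `C[N-:6][N+:5]#[C:8]C(F)(F)F.COC(OC)[CH:9]=[CH2:2]>>COC(OC)[C@H:9]1[C:8](C(F)(F)F)=[N:5][N:6](C)[CH2:2]1`. What came to mind first? The forecaster reasoned that no bond breaks here in the ordinary sense, so the step should be strongly exothermic. The step drawn here, read from left to right, is a 1,3-dipolar cycloaddition of a nitrile imine to an alkene. In the drawing, partner A is `C[N-:6][N+:5]#[C:8]C(F)(F)F`, which bears N5, N6 and C8, and partner B is `[CH2:2]=[CH:9]C(OC)OC`, which bears C2 and C9.

Now read the atoms off for yourself. C8 carries the trifluoromethyl group and N6 carries a methyl group. C9 carries the acetal carbon with its two methoxy groups, and C2 is the methylene end of the alkene. Two bonds form, C8-C9 and N6-C2, and the drawn ring has five atoms: C8, N5, N6, C2 and C9. The triple bond C8-N5 becomes a double bond, and C9-C2 drops to a single bond.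

What of the barrier? The forecaster reasoned that the trifluoromethyl group would lower the empty orbital of the dipole. It thought the acetal carbon would perturb the alkene only weakly. It also reasoned that joining C8 to the substituted carbon C9 would cost something against the opposite orientation. The forecaster concluded that the reactive dipole and the trifluoromethyl group should pay back part of that cost.

And the shape of the transition state? The forecaster inferred from the strongly exothermic step that the transition state should come early, with both forming bonds still long. The forecaster argued that the carbon end of the dipole would bond more strongly, so C8-C9 should be the shorter of the two.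

You now stand where the forecaster stood, with a drawing and a line of thought. Time to open the calculation. Here the level is ωB97X-D/def2-TZVP//B3LYP-D3(BJ)/def2-SVP in the gas phase, energies are told in enthalpy and a barrier is measured from the separated molecules, save where something else is named.

How high is the climb? The calculation gives a 6.9 kcal/mol barrier at ωB97X-D/def2-TZVP//B3LYP-D3(BJ)/def2-SVP in the gas phase, in enthalpy, above the separated molecules. The blind forecast of 13.0 kcal/mol for the barrier in enthalpy above the separated molecules at ωB97X-D/def2-TZVP//B3LYP-D3(BJ)/def2-SVP in the gas phase came out 6.1 kcal/mol too high. What does the whole step deliver? Here the molecules on the two sides of the arrow stand apart by a -68.2 kcal/mol reaction energy at ωB97X-D/def2-TZVP//B3LYP-D3(BJ)/def2-SVP in the gas phase, in enthalpy, between the separate, relaxed molecules of the two sides.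

What does each partner pay to reach the saddle point? The electronic distortion energy of partner B at B3LYP-D3(BJ)/def2-SVP in the gas phase, 3.6 kcal/mol, is smaller than that of partner A, 10.0 kcal/mol. Set against those two costs is an electronic interaction energy of -14.0 kcal/mol between the two distorted partners at the transition state at B3LYP-D3(BJ)/def2-SVP in the gas phase. Which pair of frontier orbitals stands closer? The gap from the HOMO of partner B to the LUMO of partner A at B3LYP-D3(BJ)/def2-SVP, 5.8 eV, is smaller than the gap from the HOMO of partner A to the LUMO of partner B at B3LYP-D3(BJ)/def2-SVP, 7.1 eV.

Now look at the ring as it closes, one bond at a time. The saddle point shows C8-C9 measuring 2.37 Å at the transition state. The forecast of 2.20 Å for C8-C9 came out 0.17 Å too short. Across the ring, the optimised structure has N6-C2 measuring 2.43 Å. The forecast of 2.55 Å for N6-C2 came out 0.12 Å too long, which counts as a hit.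

Lengths are one ruler; what about electrons? The charges are IAO charges and the bond orders are of Wiberg's kind, in the IAO basis, at B3LYP-D3(BJ)/def2-SVP. Does charge pass from one partner to the other? The saddle point carries a net charge of 0.02 e on partner A at the transition state and a net charge of -0.02 e on partner B at the transition state. Watch one atom as well: C8 goes from -0.16 e on C8 at the reactant end of the path to -0.08 e on C8 at the transition state.

How far have the bonds come? The bond order of C8-C9 at the transition state, 0.22, and that of N6-C2, 0.20, are about the same. C8-C9 has made 22% of its change in bond order at the transition state, and N6-C2 has made 21% of its change in bond order. At the transition state, C8-C9 and N6-C2 are about equally far along, with a synchronicity of 0.96 at the transition state. Turn to the bonds of the two partners themselves, and you find a bond order of 2.03 for C8-N5 at the transition state, a bond order of 1.71 for C9-C2 and a bond order of 1.53 for N6-N5. On average the two forming bonds stand at 22% of their change in bond order. As for where the saddle point stands on the path, the blind forecast that the transition state would be early holds: the transition state is early.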